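`[CH:3]#[N+:2][S-:7].C[C:5](C)=[CH:1]c1ncco1`

C3-C1 and S7-C5 are the bonds that have to be made in `[CH:3]#[N+:2][S-:7].C[C:5](C)=[CH:1]c1ncco1>>C[C:5]1(C)[S:7][N:2]=[CH:3][C@@H:1]1c1ncco1`. As drawn, from left to right, this step is a 1,3-dipolar cycloaddition of a nitrile sulfide to an alkene. On the left, the nitrile sulfide `[CH:3]#[N+:2][S-:7]` is a chain of three heavy atoms: C3 carries one hydrogen and is triply bonded to N2, which bears a formal positive charge, and N2 is singly bonded to S7, which bears a formal negative charge. The alkene `C[C:5](C)=[CH:1]c1ncco1` has its double bond between C5 and C1. C5 carries two methyl groups; C1 carries one hydrogen and an oxazole ring, attached through the ring carbon that stands between the ring's nitrogen and oxygen. On the right stands one neutral molecule, `C[C:5]1(C)[S:7][N:2]=[CH:3][C@@H:1]1c1ncco1`. Its new ring has five members: three carbons, one nitrogen and one sulfur. The new bond C3-C1 joins the nitrile carbon to the alkene carbon that bears the oxazole ring, and the new bond S7-C5 joins the sulfur to the carbon that bears the two methyl groups. C1-C5 drops to a single bond, and C3-N2 is drawn as a double bond on this side. No pair of atoms bonded on the left is drawn apart on the right. The formal charges at N2 and S7 are gone, and C1 is drawn as a stereocentre of one configuration. Each reaction energy is taken between the separate, relaxed molecules of the two sides; the energies are electronic, in the gas phase; both levels are run on one set of geometries, from B3LYP-D3(BJ)/def2-SVP. At M06-2X/def2-TZVP this step's reaction energy is -43.2 kcal/mol; at ωB97M-V/def2-TZVP it is -49.1 kcal/mol, a shift of -5.9 kcal/mol. Over 792 counted steps of this class, the median shift is -6.0 kcal/mol, with eight of ten between -6.6 kcal/mol and -5.3 kcal/mol; among those counted, this step lies inside that span. With a further step of this class in hand, take 6.0 kcal/mol off its reaction energy at M06-2X/def2-TZVP to estimate the one at ωB97M-V/def2-TZVP, give or take 0.7 kcal/mol (how far the span above reaches from its median); what the margin covers is the shift's spread among the counted steps, not the error of either level. Applied to this step, the rule turns -43.2 kcal/mol into -49.2 kcal/mol (less 6.0 kcal/mol); at ωB97M-V/def2-TZVP the calculation gives -49.1 kcal/mol, 0.1 kcal/mol away, inside the margin.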